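On the board we have this step: `[Pd:4]([Cl:6])([C@@H:2]([CH2:5]c1c2c(nccc2)c(CNCC2(S(=O)(=O)N(C)C)CC2)cc1)C(OC)=O)<-[P:3](C)(C)C>>[PdH:4]<-1(<-[CH:2](C(OC)=O)=[CH:5]1c1ccc(c2c1cccn2)CNCC1(CC1)S(=O)(=O)N(C)C)([Cl:6])<-[P:3](C)(C)C`. We begin at the far end, at the dimethyl sulfonamide on its cyclopropane ring, pass the secondary amine and the methylene link into the quinoline, and step from its carbocyclic ring to C5, then to C2, which bears a methyl ester and sits on Pd4. A neural network potential named OrbMol v2 supplied both energies and geometries. At the start Pd4 bears trimethylphosphine and chloride. At the start H5 and C5 are held by Pd4 in an agostic contact that is not drawn. The step is the loss of a beta hydrogen from a palladium alkyl to the metal. By the drawing, Pd4-H5 forms, and C5-H5 breaks; C5 joins Pd4 as part of the bound alkene.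

A forecaster worked from a note on the starting form, the drawing and the kind of step, with no number in hand. The forecaster reasoned that the agostic start had already paid for opening a site and bringing the hydrogen to the metal, leaving only the shift of H5 from C5 to Pd4 within a compact ring of atoms, and that the electrophilic palladium centre would weaken C5-H5 strongly, which pointed to a small barrier. The ester on C2 seemed to strengthen the metal-alkyl bond and disfavour leaving the alkyl form, yet the aryl group and the ester together promised a conjugated alkene, a good acceptor of electrons from the metal. The geometry looked helpful too, with the alkene staying opposite the phosphine and the new hydride landing opposite chloride, a partner that suited it, while the distant amine and sulfonamide chain was thought to matter little beyond minor dispersion contacts. Trading a carbon-hydrogen bond and a metal-alkyl bond for a metal-hydride and an alkene bond looked mildly uphill from the agostic minimum. That uphill step implied a late saddle point lying near the product, with Pd4-H5 almost a full hydride bond and C5-H5 greatly stretched.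

Now we turn to the calculation. OrbMol v2 imitates ωB97M-V/def2-TZVPD, and a small network taught at that level on like steps corrected the electronic energies. We take the energies first. Counting starts at the starting form, with gas-phase electronic energy, unless noted. The path climbs over a barrier that comes to 3.1 kcal/mol in electronic energy. The path was followed from a single initial conformer. For the barrier in electronic energy the forecast stood at 6.0 kcal/mol, 2.9 kcal/mol too high. Counted from the start, the final form is 4.9 kcal/mol lower in electronic energy. The guess for the end minus the start in electronic energy, 4.0 kcal/mol, ended up 8.9 kcal/mol too high. We also write down a free energy barrier of 2.1 kcal/mol at 298 K and one atmosphere (Grimme's treatment of low modes). In free energy at 298 K, the end minus the start is -4.6 kcal/mol. The thermal terms stem from the potential without the correction. Zero-point energy is left out of the electronic energies, while a hydrogen moves in this step.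

How far has the hydrogen travelled at the transition state? In the reactant form C5-H5 is 1.22 Å, at the transition state 1.67 Å. The guess of 1.50 Å for C5-H5 at the saddle point came out 0.17 Å too short. At the saddle point Pd4-H5 is 1.56 Å, in the product form 1.53 Å. The guess for Pd4-H5 in the transition state, 1.58 Å, was 0.02 Å too long. What happens to the carbons on the metal meanwhile? Pd4-C5 goes from 2.26 Å in the reactant form to 2.24 Å at the saddle. Pd4-C2 moves from 2.05 Å through 2.15 Å in the transition state to 2.29 Å. C2-C5 comes to 1.41 Å in the transition structure, against 1.48 Å in the reactant form and 1.36 Å in the product form. Turning to the other two ligands, we note the following. In the reactant form Pd4-Cl6 is 2.32 Å, at the transition state 2.36 Å, in the product form 2.41 Å. Pd4-P3 is 2.33 Å in the reactant form, 2.28 Å at the saddle and 2.24 Å in the product form. Where does everything sit around the metal? On Pd4, C2 lies opposite P3 at the start and the former H5 opposite Cl6 at the end, and no rearranged form was calculated. The bound alkene ends with its two groups on opposite sides of the double bond. Just this one step of the cycle was calculated.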